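A methyl group, a trifluoromethyl group and an acyl group stand on or next to the reacting atoms of `C[N+:1](=[CH2:7])[C-:2](C(F)(F)F)[C:9](C1OCCO1)=[O:6]>>C[N:1]1[CH2:7][O:6][C:9](C2OCCO2)=[C:2]1C(F)(F)F`. The step drawn here, read from left to right, is a ring closure of an acyl azomethine ylide to a 4-oxazoline.

What does the reactant carry at each of these atoms? N1 bears the formal positive charge and the methyl group, and it is doubly bonded to C7, a methylene end. C2, bonded to N1, bears the formal negative charge and the trifluoromethyl group. C9, bonded to C2, is the carbonyl carbon, doubly bonded to O6. Its other substituent is a dioxolane, attached through the ring carbon that stands between the two ring oxygens. The dioxolane is a five-membered ring with two oxygens.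

Which bonds change between these atoms? C7-O6 forms, joining the methylene end to the carbonyl oxygen. C9-O6 drops to a single bond, N1-C7 drops to a single bond, and C2-C9 rises to a double bond.

What is new in the product? The new ring is five-membered and holds one nitrogen and one oxygen, with a methylene carbon between them. C7 now bears both N1 and O6, and the formal charges on N1 and C2 are gone. The new double bond joins C2, with its trifluoromethyl group, to C9, with its dioxolane.

Both barriers are electronic energies in the gas phase, counted from the reactant at its lowest located minimum, on geometries from B3LYP-D3(BJ)/def2-SVP. Between B3LYP/def2-SVP and B3LYP-D3(BJ)/def2-SVP this step's barrier moves by -0.1 kcal/mol: from 4.0 kcal/mol to 3.9 kcal/mol. In its class the 55 steps computed alike have a median move of -0.1 kcal/mol; eight of ten of those steps lie between -0.8 kcal/mol and +0.4 kcal/mol: this step lies inside that span. The class's median move is small, -0.1 kcal/mol, so it is the allowance that counts; the barrier at B3LYP-D3(BJ)/def2-SVP of a next step computed alike is estimated by its barrier at B3LYP/def2-SVP with the class's median added, give or take 0.7 kcal/mol: the sum lay that near in eight of ten or more of the steps counted. Left as they are, this step's two barriers are 0.1 kcal/mol apart; adding the median gives 3.9 kcal/mol and leaves 0.0 kcal/mol: within the allowance. This step is itself among the 55 steps counted.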